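`O=[C:9]([N:4]=[N+:7]=[N-:6])[C:3]1(C2CCC2)CCC1>>[N:6]#[N:7].O=[C:9]=[N:4][C:3]1(C2CCC2)CCC1`

`O=[C:9]([N:4]=[N+:7]=[N-:6])[C:3]1(C2OCCO2)CCC1>>[N:6]#[N:7].O=[C:9]=[N:4][C:3]1(C2OCCO2)CCC1`

Taken from left to right as drawn, the one reaction is a Curtius rearrangement and so is the other.

One group differs between the two reactions, the group on C3: the cyclobutyl member carries a ring of four carbons there, attached through one of those carbons, and the 1,3-dioxolan-2-yl member carries a five-membered ring of three carbons and two oxygens, attached through the carbon that stands between the two oxygens. On the left-hand side of each reaction stands one molecule, an acyl azide: C3 holds the carbonyl carbon C9, and C9 holds the nitrogen chain N4, N7, N6. On the right-hand side stand two molecules: an isocyanate, in which N4 stands between C3 and C9, and a molecule of dinitrogen made of N6 and N7. The bond changes are the same in both members. C3-N4 is the new bond. C3-C9 breaks, and N4-N7 breaks. C9-N4 rises to a double bond, and N7-N6 rises to a triple bond. The changed group sits directly on C3 on both sides, and C3 is an atom whose bonds change. On the left-hand side, the group's attaching carbon stands two bonds from C9; on the right-hand side, it stands two bonds from N4.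

For both members the reaction energy is taken between the separate, relaxed molecules of the two sides, right-hand side less left-hand side; neither kind of energy has structures of its own: structures and harmonic frequencies are those of B3LYP-D3(BJ)/def2-SVP; two reaction energies within 1.0 kcal/mol of each other are too close to call; otherwise the more negative one is named as the lower; what is compared throughout is the reaction energy at B3LYP-D3(BJ)/def2-SVP in the gas phase; in the free energies the temperature is 298.15 K and each molecule is an ideal gas at 1 atm; where one molecule becomes two, vibration is traded for the free motion of a further molecule, and the entropy so gained puts the reaction energy in free energy below the electronic one.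

The reaction energies in electronic energy are -46.2 kcal/mol (the cyclobutyl member) and -48.7 kcal/mol (the 1,3-dioxolan-2-yl member): the 1,3-dioxolan-2-yl member is lower in reaction energy by 2.5 kcal/mol.

The cyclobutyl member's reaction energy in free energy amounts to -58.8 kcal/mol, the 1,3-dioxolan-2-yl member's to -61.1 kcal/mol, so that the 1,3-dioxolan-2-yl member lies 2.3 kcal/mol lower.

Subtracting the cyclobutyl member's reaction energy from the 1,3-dioxolan-2-yl member's gives the energy of a formal exchange: the 1,3-dioxolan-2-yl member's reaction forwards, the cyclobutyl member's backwards.

The shifts from electronic energy to free energy are -12.6 kcal/mol (the cyclobutyl member) and -12.4 kcal/mol (the 1,3-dioxolan-2-yl member); the difference between the two changes by 0.2 kcal/mol, from -2.5 kcal/mol to -2.3 kcal/mol.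

Within the class (297 counted pairs from 203 reactions), this change of the kind of energy shifts a reaction energy by 12.7 kcal/mol and the difference within a pair by 0.4 kcal/mol, median sizes; in eight pairs out of ten the difference changes by at most 0.8 kcal/mol; of 148 pairs with a lower member in electronic energy, that member is still the lower in free energy in 126, the other one in none, and the call is too close in 22; this pair is part of that count.

Given a further pair from this class, no correction is applied: the difference in electronic energy is taken over in free energy, and eight times out of ten that misses by 0.8 kcal/mol or less; the lower member stays the lower in 126 of 148 pairs that can be ranked; single reaction energies are shifted at least twice as much, 12.7 kcal/mol against 0.4 kcal/mol in the median; what is measured is the change of the kind of energy, not the error of the harmonic treatment.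

In this pair the difference changes by 0.2 kcal/mol, within the rule's 0.8 kcal/mol; in electronic energy as in free energy, the lower reaction energy belongs to the 1,3-dioxolan-2-yl member.

How often such an estimate holds was counted on some computed cases of the class; for further cases it may hold less often.

B3LYP-D3(BJ)/def2-SVP puts the electronic reaction energies too high: on the same geometries ωB97M-V/def2-TZVP gives -55.2 kcal/mol for the cyclobutyl member and -58.1 kcal/mol for the 1,3-dioxolan-2-yl member.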